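Start with what sits at the reacting atoms in `[CH:1]#[N+:8][S-:4].CCC[C:3]1=[CH:6]CCC1>>CCC[C@:3]12CCC[C@H:6]1[CH:1]=[N:8][S:4]2`. In `[CH:1]#[N+:8][S-:4]`, C1 carries one hydrogen, N8 in the middle bears a formal plus charge, and S4 at the end bears a formal minus charge. In `CCC[C:3]1=[CH:6]CCC1`, a five-membered ring, the double bond joins C3 and C6. C3 carries the propyl group and no hydrogen, while C6 carries one hydrogen.

As drawn, from left to right, this step is a 1,3-dipolar cycloaddition of a nitrile sulfide to an alkene.

C1-C6 forms and S4-C3 forms, while C6-C3 drops to a single bond and C1-N8 drops from a triple to a double bond. The product `CCC[C@]12CCC[C@H]1C=NS2` has two five-membered rings sharing one edge.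

The forecaster reasoned that the alkyl substitution should bring the filled pi level of the alkene closer to the accepting orbital of the dipole. It reasoned that this electronic effect should ease the barrier. The forecaster judged nitrile sulfides to be very reactive partners with a small distortion cost. The forecaster expected two strong sigma bonds to replace one carbon-carbon pi bond, and it reasoned that a high-energy dipole would make the step run strongly downhill. It expected sulfur's weaker bonds to make the step somewhat less exothermic than the oxygen analogue.

Now for the height of the climb. Unless something else is named, an energy here is an electronic energy at ωB97M-V/def2-TZVP on geometries from B3LYP-D3(BJ)/def2-SVP in the gas phase, and a barrier is counted from the separated molecules. Starting from that convention, the calculation arrives at a barrier in electronic energy above the separated molecules at ωB97M-V/def2-TZVP//B3LYP-D3(BJ)/def2-SVP in the gas phase that comes to 9.5 kcal/mol. On this climb, the blind forecast of 11.0 kcal/mol for the barrier in electronic energy above the separated molecules at ωB97M-V/def2-TZVP//B3LYP-D3(BJ)/def2-SVP in the gas phase was 1.5 kcal/mol too high, which counts as a hit.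

Next in the chain of corrections stands a barrier in electronic energy with zero-point energy above the separated molecules at ωB97M-V/def2-TZVP//B3LYP-D3(BJ)/def2-SVP in the gas phase that comes to 10.7 kcal/mol. Enthalpy comes after it, with a barrier in enthalpy above the separated molecules at ωB97M-V/def2-TZVP//B3LYP-D3(BJ)/def2-SVP in the gas phase that comes to 10.0 kcal/mol. Free energy then opens with a barrier in free energy (harmonic, 1 atm) above the separated molecules at ωB97M-V/def2-TZVP//B3LYP-D3(BJ)/def2-SVP in the gas phase that comes to 21.7 kcal/mol. The treatment of the low modes yields a barrier in free energy (low modes after Grimme, 1 atm) above the separated molecules at ωB97M-V/def2-TZVP//B3LYP-D3(BJ)/def2-SVP in the gas phase that comes to 22.1 kcal/mol.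

A standard state is the fixed concentration or pressure at which every dissolved molecule is booked when a free energy is quoted. Switching that state in the harmonic treatment yields a barrier in free energy (harmonic, 1 M) above the separated molecules at ωB97M-V/def2-TZVP//B3LYP-D3(BJ)/def2-SVP in the gas phase that comes to 19.8 kcal/mol. The same switch with the low modes treated after Grimme yields a barrier in free energy (low modes after Grimme, 1 M) above the separated molecules at ωB97M-V/def2-TZVP//B3LYP-D3(BJ)/def2-SVP in the gas phase that comes to 20.2 kcal/mol.

All of these count from the separated molecules. The complex of the two partners is a second starting point, the minimum at the reactant end of the path. Counted from it, the calculation has a barrier in electronic energy above the complex of the two partners at ωB97M-V/def2-TZVP//B3LYP-D3(BJ)/def2-SVP in the gas phase that comes to 14.4 kcal/mol. In free energy the same zero carries a barrier in free energy (low modes after Grimme, 1 M) above the complex of the two partners at ωB97M-V/def2-TZVP//B3LYP-D3(BJ)/def2-SVP in the gas phase that comes to 16.5 kcal/mol.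

Last comes where the step leads. The path closes on a reaction energy of -48.2 kcal/mol in electronic energy between the minima at the two ends of the path at ωB97M-V/def2-TZVP//B3LYP-D3(BJ)/def2-SVP in the gas phase. The same path shows a reaction energy of -40.4 kcal/mol in electronic energy between the minima at the two ends of the path at B3LYP-D3(BJ)/def2-SVP in the gas phase. The two sides stand at a reaction energy of -54.5 kcal/mol in electronic energy between the separate, relaxed molecules of the two sides at ωB97M-V/def2-TZVP//B3LYP-D3(BJ)/def2-SVP in the gas phase. The blind forecast of -47.0 kcal/mol for the reaction energy in electronic energy between the separate, relaxed molecules of the two sides at ωB97M-V/def2-TZVP//B3LYP-D3(BJ)/def2-SVP in the gas phase was 7.5 kcal/mol too high.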